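`C/[N:2]=[C:4](\C)[O:6][c:5]1ccc(-c2ncco2)cc1`

Two methyl groups sit at the reacting atoms, one on N2 and one on C4, and a benzene ring stands on O6 through its carbon C5, in the step as drawn: `C/[N:2]=[C:4](\C)[O:6][c:5]1ccc(-c2ncco2)cc1>>C[N:2]([C:4](C)=[O:6])[c:5]1ccc(-c2ncco2)cc1`.

As drawn, from left to right, this step is a Chapman rearrangement.

What is the molecule on the left? It is an open-chain imidate, `C/[N:2]=[C:4](\C)[O:6][c:5]1ccc(-c2ncco2)cc1`, with a double bond between C4 and N2 and a single bond between C4 and O6. Across the benzene ring from C5, at the para position, stands an oxazole ring, joined through the carbon between its nitrogen and its oxygen.

What is the molecule on the right? It is a tertiary amide, `C[C:4](=[O:6])[N:2](C)[c:5]1ccc(-c2ncco2)cc1`, whose nitrogen N2 is bonded to the benzene ring at C5 and whose carbonyl group consists of C4 and O6. Each side is one molecule, and the two sides hold the same atoms.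

Which bonds are new and which are gone? C5-N2 forms, a new bond between the ring carbon and the nitrogen. C5-O6 breaks, and the ring carbon is parted from the oxygen. Between the same atoms, O6-C4 rises to a double bond and C4-N2 drops to a single bond.

How do the reacting atoms lie in the drawing? On the left, C5, O6, C4 and N2 form a chain of four atoms, and the new bond joins its two ends.

The geometries, the harmonic frequencies and the energies all come from one level, B3LYP-D3(BJ)/def2-SVP in the gas phase; both reaction energies are taken between the reactant and the product, each at its lowest located minimum, the reactant side's energy being taken off the product side's; throughout this class one molecule becomes another; free energies are for ideal gases at 298.15 K, each species at 1 atm. This step has an electronic reaction energy of -20.6 kcal/mol; in free energy it stands at -20.0 kcal/mol: a correction of +0.6 kcal/mol. Over 14,077 computed steps of every class in which one molecule becomes another (up to 26 non-hydrogen atoms), 0.0 kcal/mol is the median correction, and from -1.7 kcal/mol to +2.8 kcal/mol lie four in five; a step of an unknown class can go by its electronic reaction energy alone, give or take 2.8 kcal/mol. Narrowed to this class (151 counted steps) the median correction is +1.0 kcal/mol and four in five fall between +0.4 kcal/mol and +1.9 kcal/mol; this step lies inside that range. For a further step of the class: add 1.0 kcal/mol to its electronic reaction energy to obtain the one in free energy; margin 0.9 kcal/mol, that range's farthest reach from its median; neither margin says how accurate a reaction energy is at this level: each measures the spread of the correction. Here the rule by the count of molecules leaves -20.6 kcal/mol as it stands, and the calculation gives -20.0 kcal/mol: a gap of 0.6 kcal/mol, inside that rule's margin of 2.8 kcal/mol. Worked with the class's median, -20.6 kcal/mol plus 1.0 kcal/mol comes to -19.6 kcal/mol, 0.4 kcal/mol from the computed -20.0 kcal/mol, inside the class's margin of 0.9 kcal/mol; of the two the class's rule lands nearer.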